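How high is the barrier for the turn about this one bond? I begin with the drawing.

`FC(F)(c1cccc(c1)-n1[c:5]([c:4](-[c:8]2[cH:7]cn[n:1]2-[c:11]2ccc(C#N)c[cH:9]2)[cH:3]c(C(NC)=O)c1=O)[CH3:10])F`

The moving part is C8-C4. It joins a pyridone ring, through C4, to a pyrazole ring, through C8. What happens here is the passage of two joined aromatic rings through one plane. The calculation is already in hand. A neural network potential named OrbMol v2 provided the geometries and energies. I look first at the atoms around the bond. Next to the axis, N1 bears an aryl ring, C7 bears a hydrogen, C5 bears a methyl group and C3 bears a hydrogen. Going through the plane brings N1 past C3 and C7 past C5. The aryl ring on N1 carries a cyano group, and C11 is the ring atom bonded to N1. The ring nitrogen of the pyridone carries a second aryl ring, with a trifluoromethyl group. An amide with a methyl group on its nitrogen sits on the pyridone carbon beside C3, far from the moving bond. Before I open the results, I read a blind forecast made from this drawing.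

The forecaster reasoned that each ring carried one bulky neighbour at the moving bond, the methyl group on the pyridone and the cyanophenyl ring on the pyrazole. In the flat form on this path those groups lay on opposite sides, which gave moderate contacts with hydrogens in place of one severe meeting of methyl and aryl. The forecaster thought the five-membered ring splayed its substituents outward and eased both contacts compared with a biphenyl. The methyl-hydrogen contact still looked costly, much like that in an ortho-methyl biaryl, and the aryl ring seemed able to turn nearly upright and present its face to the hydrogen on C3. The forecaster pictured a strongly twisted start, with the aryl ring stacked against the pyridone face, and judged that flattening gave up this weak attraction. Bond-angle bending and ring buckling seemed to relieve only part of the strain, and conjugation appeared to repay little on an electron-poor pyridone. From these reasons the forecaster named a figure for the barrier and another for the starting twist.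

Now I open the results and begin with the shape. The angle between the two ring planes moves from about 60° through 0° at the saddle point to about 60°. The guess for the twist at the start, 63°, lay about 3° too wide. N1-C11 turns as well on the way. The torsion angle N1-C8-C4-C5 measures 180° in the transition structure. I fix the labels next: H3 sits on C3, H7 sits on C7, and H10 belongs to the methyl group on C5. On the edge where N1 faces C3, the closest contact at the saddle point is C11···H3 at 2.18 Å. On the edge where C7 faces C5, the closest contact at the saddle point is H7···H10 at 2.02 Å. In the form it leaves C8-C4 is 1.47 Å, at the transition state 1.48 Å, in the form it reaches 1.47 Å. At the saddle point the angle N1-C8-C4 comes to 124°; it is 123° in the form it leaves and 123° in the form it reaches.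

Now the energy. Barriers start from the starting form, in gas-phase electronic energy, unless noted. I read off a saddle point 9.6 kcal/mol above the start in electronic energy, and beside it a free energy barrier of 10.7 kcal/mol at 298 K (low modes treated after Grimme). One initial conformer lies behind the barrier. The guess for the barrier in electronic energy, 8.0 kcal/mol, was 1.6 kcal/mol too low. The end lies at 0.1 kcal/mol in electronic energy against the start, which counts as level. The free energy of the step at 298 K comes to -0.1 kcal/mol. I add a note on the method. The potential imitates ωB97M-V in def2-TZVPD. I add a last note on the path. A second flat form, N1 beside C5, was left out.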